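`CC(C)(C)[C:8]1=[CH:9][C:3](=O)[C:2](=[O:4])[N:6]1C`

Two bonds have to break here: N6-C2 and C2-C3. Both belong to C2, the carbonyl carbon that carries O4, and with both broken C2 and O4 leave the ring as carbon monoxide, `[C-:2]#[O+:4]`. No bond forms as drawn. The remaining changes are changes of order: N6-C8 rises to a double bond, C3-C9 rises to a double bond, C2-O4 rises to a triple bond, and C9-C8 drops to a single bond.

The starting material `C[N:6]1[C:2](=[O:4])[C:3](=O)[CH:9]=[C:8]1C(C)(C)C` is a five-membered ring of N6, C8, C9, C3 and C2, with a methyl group on N6, a tert-butyl group on C8 and a carbonyl oxygen on each of C3 and C2. In the product `C/[N:6]=[C:8](/[CH:9]=[C:3]=O)C(C)(C)C` the ring is open: the methyl group stays on N6, the tert-butyl group stays on C8, and C3 keeps its oxygen at the end of the ketene. The step drawn here, read from left to right, is a loss of carbon monoxide from a pyrrole-2,3-dione to an imidoylketene.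

Anyone who wants this ketene from this ring has plain questions. How high is the barrier to losing carbon monoxide? What does the whole step cost in energy? How far does each number differ from one level to the next?

The saddle point and the minima on both sides were optimised at B3LYP-D3(BJ)/def2-SVP. Every other level here is a single point on those geometries. The level is B3LYP-D3(BJ)/def2-SVP in the gas phase and the energies are given in electronic energy, unless something else is named; a barrier is counted from the reactant at its lowest located minimum.

For pulling C2 out of the ring, the calculation has a 47.7 kcal/mol barrier in electronic energy above the reactant at its lowest located minimum at B3LYP-D3(BJ)/def2-SVP in the gas phase. The second level gives a 45.9 kcal/mol barrier in electronic energy above the reactant at its lowest located minimum at M06-2X/6-311+G(d,p)//B3LYP-D3(BJ)/def2-SVP in the gas phase. The third level gives a 46.0 kcal/mol barrier in electronic energy above the reactant at its lowest located minimum at M06-2X/def2-TZVP//B3LYP-D3(BJ)/def2-SVP in the gas phase.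

Now the whole step, from the ring to its two products. The level of the geometry has a reaction energy in electronic energy between the separate, relaxed molecules of the two sides at B3LYP-D3(BJ)/def2-SVP in the gas phase that comes to 44.9 kcal/mol. The second level has a reaction energy in electronic energy between the separate, relaxed molecules of the two sides at M06-2X/6-311+G(d,p)//B3LYP-D3(BJ)/def2-SVP in the gas phase that comes to 35.5 kcal/mol. The third level has a reaction energy in electronic energy between the separate, relaxed molecules of the two sides at M06-2X/def2-TZVP//B3LYP-D3(BJ)/def2-SVP in the gas phase that comes to 35.1 kcal/mol.

Back to the barrier: what is the shift at each single-point level, taken in the same order? For the second level, set against B3LYP-D3(BJ)/def2-SVP, M06-2X/6-311+G(d,p)//B3LYP-D3(BJ)/def2-SVP lowers the barrier, counted from the reactant at its lowest located minimum, by 1.8 kcal/mol, both in electronic energy in the gas phase. For the third level, set against B3LYP-D3(BJ)/def2-SVP, M06-2X/def2-TZVP//B3LYP-D3(BJ)/def2-SVP lowers the barrier, counted from the reactant at its lowest located minimum, by 1.7 kcal/mol, both in electronic energy in the gas phase.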